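What can be read off the drawings before any number is asked for? The diene is `o1[cH:6][cH:8][cH:9][cH:2]1`, a five-membered ring in which C6 and C2 each sit next to the ring oxygen, with C8 and C9 between them. The other molecule is `N#C/[CH:1]=[CH:4]/Cl`: C1 carries the cyano group, C4 carries the chlorine, and the two groups stand trans across C1-C4. In the product C6-C1 forms and C2-C4 forms, C6-C8 and C9-C2 drop to single bonds, C1-C4 drops to a single bond, and C8-C9 rises to a double bond. The oxygen ends up as a bridge between C6 and C2.

Where is the fork? Both paths change the same six bonds, and the reacting atoms form a ring of six atoms at either transition state. They go by the names exo, leading to `N#C[C@H:1]1[C@H:4](Cl)[C@@H:2]2[CH:9]=[CH:8][C@H:6]1O2`, and endo, leading to `N#C[C@@H:1]1[C@@H:4](Cl)[C@@H:2]2[CH:9]=[CH:8][C@H:6]1O2`. The products differ only in the configuration at C1 and C4.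

What would one say from the structures alone? The forecaster reasoned that the cyano group should gain a small stabilising contact with the diene on the endo path. It thought that the chlorine lone pairs would meet the ring oxygen and the diene in a repulsive way on the exo path, but it was mistaken about the oxygen: on that path the chlorine lies under the diene carbons and points away from the ring oxygen. The forecaster expected that the endo path would have the lower barrier by a small but real margin.

Any check of that needs a convention for the energies: the level is ωB97M-V/def2-TZVP//B3LYP-D3(BJ)/def2-SVP in the gas phase and the energies are given in electronic energy, unless something else is named; a barrier is counted from the separated molecules. On the two barriers, the blind forecast that the endo path would have the lower barrier does not hold: the barrier in electronic energy above the separated molecules at ωB97M-V/def2-TZVP//B3LYP-D3(BJ)/def2-SVP in the gas phase on the endo path, 20.1 kcal/mol, and that on the exo path, 20.4 kcal/mol, are about the same.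

How wide is the gap, stated by itself? Side by side, the barrier in electronic energy above the separated molecules at ωB97M-V/def2-TZVP//B3LYP-D3(BJ)/def2-SVP in the gas phase of the exo path and that of the endo path lie 0.3 kcal/mol apart, which counts as about the same. Does the level of the geometry tell something else? There the barrier in electronic energy above the separated molecules at B3LYP-D3(BJ)/def2-SVP in the gas phase on the endo path, 17.5 kcal/mol, and that on the exo path, 17.4 kcal/mol, are about the same. What about the products? For them, the reaction energy in electronic energy between the separate, relaxed molecules of the two sides at ωB97M-V/def2-TZVP//B3LYP-D3(BJ)/def2-SVP in the gas phase on the endo path, -14.4 kcal/mol, and that on the exo path, -14.0 kcal/mol, are about the same.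

Now the geometries, one path at a time. What has to be known is how long each forming bond is at the saddle point. On the exo side, C6-C1 at the exo transition state, 2.30 Å, is longer than C2-C4, 1.97 Å. A length alone does not say how far a bond has come, and a second convention is needed: by bond order is meant the Wiberg bond order in the IAO basis, at B3LYP-D3(BJ)/def2-SVP. On that scale, at the exo transition state, C6-C1 is less advanced than C2-C4. The optimised endo structure shows lengths of 2.26 Å for C6-C1 and 1.99 Å for C2-C4 at the endo transition state.

Which of these quantities sets the two saddle points apart? For the bond at the cyano-bearing carbon, C6-C1 at the endo transition state, 2.26 Å, is shorter than that bond at the exo transition state, 2.30 Å. For the others, the two paths are about the same in the C2-C4 distance, the mean share of their change in bond order that the two forming bonds have made and the synchronicity, all at the transition state. Where along the path do the saddle points lie? By the computed bond orders, the transition state is central in both paths.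

Which path, then, can be named? In the calculation, the endo path and the exo path lie too close to name a winner.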